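`CCC(=O)[C:8]1=[CH:1][CH:9]=[CH:3][C@H:2]1[SiH3:5]>>CCC(=O)[C@:8]1([SiH3:5])[CH:1]=[CH:9][CH:3]=[CH:2]1`

`F[C:8]1=[CH:1][CH:9]=[CH:3][C@H:2]1[SiH3:5]>>F[C@:8]1([SiH3:5])[CH:1]=[CH:9][CH:3]=[CH:2]1`

The two reactions drawn here belong to one class: read from left to right, each is a [1,5]-sigmatropic shift of a silyl group around a cyclopentadiene ring.

The single change between the two structures is the group on C8: the propanoyl member has a propanoyl group there, attached through its carbonyl carbon, and the fluoro member has a fluorine atom. Everything else is shared. Each reactant is a five-membered carbon ring, with C8, C1, C9, C3 and C2 in that order around it and double bonds at C8-C1 and C9-C3. C2 is the one saturated ring carbon; it holds a hydrogen and the silyl group, whose silicon is Si5. C2 and C8 are direct neighbours in the ring.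

Same bond changes in both: Si5-C2 breaks and Si5-C8 forms. In the ring, C8-C1 and C9-C3 drop to single bonds, and C1-C9 and C2-C3 rise to double bonds. The changed group sits directly on C8, the atom that gains the bond to silicon, and C8 is next to C2, the atom that loses it.

Each product is again a cyclopentadiene. C8 is now its saturated ring carbon, holding the silyl group and the varied group on one atom. C2 keeps its hydrogen.

The numbers compared are electronic energies at B3LYP-D3(BJ)/def2-SVP; a barrier means, for both members, the height above the reactant at its lowest located minimum; the geometries come from the gas phase for both media; at 1.0 kcal/mol or less a gap counts as too close to call. The barriers in the gas phase are 16.8 kcal/mol for the propanoyl member and 19.8 kcal/mol for the fluoro member, a gap of 3.0 kcal/mol with the propanoyl member as the lower. The propanoyl member's barrier stands at 17.2 kcal/mol and the fluoro member's at 19.8 kcal/mol in a conductor-like polarizable continuum model of acetonitrile; the gap is 2.6 kcal/mol, and the lower barrier is the propanoyl member's. Going from the gas phase to the conductor-like model of acetonitrile, the barrier of the propanoyl member moves by +0.4 kcal/mol, that of the fluoro member by 0.0 kcal/mol; the gap between the two, counted as the fluoro member's barrier less the propanoyl member's, changes from +3.0 kcal/mol to +2.6 kcal/mol, by 0.4 kcal/mol. For the 132 pairs counted in this class, which 107 reactions make up, the median size of a barrier's move is 0.1 kcal/mol, that of a gap's move 0.2 kcal/mol; 0.5 kcal/mol or less is the move of eight gaps in ten; the order that is called in the gas phase, in 98 pairs, stands in the conductor-like model of acetonitrile in 95, is turned round in none and is too close to call in 3; the count takes in this pair too. Where a further pair of the class comes in, the gap in the gas phase carries over to the conductor-like model of acetonitrile as it is, within 0.5 kcal/mol in eight cases of ten; a barrier by itself moves by 0.1 kcal/mol in the median, no further than a gap (0.2 kcal/mol); these numbers leave aside how near the continuum model comes to the truth. For this pair the gap's move is 0.4 kcal/mol: within the 0.5 kcal/mol that covers eight cases of ten; the pair's order holds: the propanoyl member has the lower barrier in the gas phase and in the conductor-like model of acetonitrile.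

How often such an estimate holds was counted on some computed cases of the class; for further cases it may hold less often.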